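No bond forms or breaks in this step, and both ends share the same drawing: `c1(ccccc1)C(/N=c1\[nH]c2c(cc(CN3CCCCC3)cc2)[n:5]1[C@@H:3]1[CH2:4][CH2:8][C@@H:1]([CH2:7][CH2:6]1)[C:2](NC)=O)=O`. The configuration at C1 and C3 stays as drawn, each keeping one hydrogen. The amide carbon C2 stays on C1, and N5 of the fused benzimidazole stays on C3, at opposite corners of the saturated carbon ring C1-C8-C4-C3-C6-C7. That ring is the moving part, while the methyl amide, the benzoyl imine and the benzene ring bearing the piperidine ride along on it. The motion is a cyclohexane ring leaving its chair. The drawing leaves several questions open. Which chair does the ring start from, and how do C2 and N5 sit on it? What shape does it reach? How high is the barrier, and where does the final form lie? Does this step reach the other chair? A neural network potential named OrbMol v2 yielded the energies and structures. The chair is the one in which C2 on C1 is axial and N5 on C3 is equatorial. A chair stands at the start and a twist-boat at the end. The potential was trained to match ωB97M-V with def2-TZVPD. The total pucker of the ring reads 0.56 Å at the saddle point, against 0.56 Å in the chair and 0.74 Å in the twist-boat. Energies are gas-phase electronic energy, counted from the first minimum. The forward step carries a barrier of 9.4 kcal/mol. The barrier rests on a single starting conformer. Counted from the start, the final form is 5.7 kcal/mol higher. The same summit gives 3.7 kcal/mol for the reverse step. A chair with an axial group need not be the lower of the ring's two chairs. The step ends before the inverted chair, which was not computed.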